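The forecaster could see the drawn structures and the bonds that change, and it could see no number of the calculation.

What do the structures show? The reaction as drawn is `c1ccc(C(c2c3CO[CH:7][c:3]3ccc2)=O)cc1.O=S(c1ccccc1)([CH:1]=[CH2:4])=O>>c12c(C(c3ccccc3)=O)ccc[c:3]1[C@@H:7](OC2)[CH2:4][CH:1]S(=O)(=O)c1ccccc1`. In kind, the step is an addition of a carbon radical to an alkene bearing an acceptor group. The substrate holds a five-membered ring with one oxygen, fused to a benzene ring that carries a benzoyl group. C7 is bonded to the ring oxygen and to the arene carbon C3. C4 is the terminal alkene carbon of the phenyl vinyl sulfone, and C1 bears the sulfonyl group. The one bond that forms is C7-C4, and in the drawn product C4-C1 falls to a single bond.

How high should the barrier be? The forecaster reasoned that C7 would be a nucleophilic radical. It thought that delocalisation into the arene and the oxygen lone pair would stabilise that centre. It reasoned that the benzoyl group would add a little delocalisation, which is mistaken because that group is meta to C3 and not conjugated with the radical, and that the group would make the radical slightly less electron-rich. The forecaster expected attack at C4 because this would leave the new radical on C1 beside the sulfonyl group. It judged that the sulfonyl group would stabilise that radical only modestly. The forecaster argued that the polar match with the acceptor alkene would lower the barrier. The forecaster expected the two large partners to attract each other before reaction, and it reasoned that the loss of part of this attraction would add to the barrier. It concluded that its figure should come from balancing the stabilised radical against the polar match.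

How long should the forming bond be at the transition state? The forecaster reasoned that the attacking radical would lose substantial stabilisation. It expected only a moderately exothermic addition for that reason. It pictured a fairly early to central transition state with a long forming bond.

Now the calculation. Energies and coordinates were produced by OrbMol v2 (a neural network potential). Barriers count from the complex of the two partners, as gas-phase electronic energy.

How large is the barrier, then? The addition faces a 10.6 kcal/mol barrier. The blind forecast of 10.5 kcal/mol for the barrier lay 0.1 kcal/mol too low. The barrier starts from one conformer and arrangement of the partners, and a lower one is not ruled out.

And the energy of the step as a whole? The addition comes with a reaction energy of -9.8 kcal/mol from the first minimum to the last.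

What about the bonds beside the new one? The alkene bond shows C4-C1 of length 1.32 Å at the path's reactant end, C4-C1 measuring 1.36 Å at the transition state and C4-C1 measuring 1.48 Å at the product end. On the substrate side, the optimised structures have C3-C7 at 1.40 Å at the reactant end, C3-C7 measuring 1.44 Å at the saddle point and C3-C7 measuring 1.50 Å at the product end of the path.

And the forming bond? The computation shows C7-C4 measuring 1.54 Å in the path's last minimum and C7-C4 measuring 2.15 Å at the saddle point. The forecast of 2.30 Å for C7-C4 lay 0.15 Å too long. The potential aims to copy ωB97M-V with def2-TZVPD.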